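Bonds to make, labels as in `CC(=O)[N-:4][N+:7](C)=[CH2:8].O=C[CH:3]=[CH2:1]>>CC(=O)[N:4]1[N:7](C)[CH2:8][C@H:3](C=O)[CH2:1]1`: C8-C3 and N4-C1 are new on the product side. As drawn, from left to right, this step is a 1,3-dipolar cycloaddition of an azomethine imine to an alkene. What goes, as drawn, is one bond out of each of two double bonds: C8-N7 drops to a single bond, and C3-C1 drops to a single bond.

Left side, molecule one: `CC(=O)[N-:4][N+:7](C)=[CH2:8]` is the azomethine imine. N4 carries the negative charge and an acetyl group. N7 carries the positive charge and a methyl group, and its double bond runs to C8, a methylene end. Left side, molecule two: `O=C[CH:3]=[CH2:1]` is the alkene. C1 is its methylene end, and C3 bears one hydrogen and a formyl group.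

Right side: `CC(=O)[N:4]1[N:7](C)[CH2:8][C@H:3](C=O)[CH2:1]1` has no formal charges. It is a saturated five-membered ring of two neighbouring nitrogens and three carbons. Ring order: N4, N7, C8, C3, C1, closing back on N4. N4 is now an amide nitrogen through its acetyl group. C3 is a stereocentre, drawn as one configuration, with hydrogen and the formyl group as its two substituents outside the ring.

Electronic energies in the gas phase are used throughout; each reaction energy is taken between the separate, relaxed molecules of the two sides; both levels are run on one set of geometries, from B3LYP-D3(BJ)/def2-SVP. This step's reaction energy reads -44.6 kcal/mol at M06-2X/def2-TZVP and -46.8 kcal/mol at ωB97M-V/def2-TZVP, a shift of -2.2 kcal/mol. Within the class, over 238 counted steps, the median shift is -2.9 kcal/mol and eight of ten fall between -3.4 kcal/mol and -2.3 kcal/mol; among those counted, this step lies over that span. For a further step in this class, the reaction energy at ωB97M-V/def2-TZVP is estimated as the one at M06-2X/def2-TZVP less 2.9 kcal/mol, allowing 0.6 kcal/mol (how far that span reaches from its median); it is the shift's spread that the margin measures: how near either level comes to the true value is another matter. This step by the rule: -44.6 kcal/mol less 2.9 kcal/mol comes to -47.5 kcal/mol; the value computed at ωB97M-V/def2-TZVP is -46.8 kcal/mol, a gap of 0.7 kcal/mol, outside the margin.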